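Before any energy is named, what do the drawings themselves settle? In the nitrile sulfide `C[C:8]#[N+:3][S-:5]`, C8 carries a methyl group and is joined by a triple bond to N3, and N3 carries S5; the drawing puts a formal positive charge on N3 and a formal negative charge on S5. In the alkene `C[C:6](C)=[CH:1]c1ccco1`, the double bond joins C1, which carries one hydrogen and a furan ring, to C6, which carries two methyl groups. Each new bond must join one end of the nitrile sulfide to one end of the alkene, and two pairings can do that. The path called methyl-bearing carbon at sulfur forms C8-C1 and S5-C6: `C[C:8]#[N+:3][S-:5].C[C:6](C)=[CH:1]c1ccco1>>C[C:8]1=[N:3][S:5][C:6](C)(C)[C@H:1]1c1ccco1`. The path called methyl-bearing carbon at carbon forms C8-C6 and S5-C1: `C[C:8]#[N+:3][S-:5].C[C:6](C)=[CH:1]c1ccco1>>C[C:8]1=[N:3][S:5][C@@H:1](c2ccco2)[C:6]1(C)C`. On both paths C1-C6 drops to a single bond, and the drawn product has C8 doubly bonded to N3. The two rings hold the same atoms, with the methyl groups and the furan ring in exchanged places. What the drawings leave open is how high either barrier stands and how far each bond has come.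

What could be argued with no number in hand? The forecaster reasoned that a bond from C8 to C6 would build a new quaternary centre. It reasoned that the two methyl groups on C6 would press against the methyl group on C8. The forecaster expected that the long bond to sulfur would take C6 instead, and that extra distance there would ease the pressure. It argued that C8 would then bond to C1 and, mistakenly, that the furan ring would delocalise the developing positive character there; attack by the electrophilic C8 at C1 would put such character on C6, which does not carry the furan ring. On that mistaken premise, the forecaster judged that both effects would point the same way. The forecaster expected that the methyl-bearing carbon at sulfur path would have the lower barrier, and it guessed a size for the gap.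

What follows is electronic energy at ωB97M-V/def2-TZVP on geometries from B3LYP-D3(BJ)/def2-SVP in the gas phase wherever nothing else is named, with each barrier counted from the separated molecules. The blind forecast that the methyl-bearing carbon at sulfur path would have the lower barrier holds: the barrier in electronic energy above the separated molecules at ωB97M-V/def2-TZVP//B3LYP-D3(BJ)/def2-SVP in the gas phase on the methyl-bearing carbon at carbon path, 14.4 kcal/mol, is higher than that on the methyl-bearing carbon at sulfur path, 11.3 kcal/mol. As for the size of the gap, the blind forecast of 3.0 kcal/mol for the gap by which the methyl-bearing carbon at sulfur path would lie below the other, both barriers taken in electronic energy above the separated molecules at ωB97M-V/def2-TZVP//B3LYP-D3(BJ)/def2-SVP in the gas phase, came out 0.1 kcal/mol too small, which counts as a hit.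

Barriers alone leave open how each saddle point is built. How far has each new bond come? Bond orders are Wiberg bond orders in the IAO basis, at B3LYP-D3(BJ)/def2-SVP. The path that joins sulfur to C6 shows lengths of 2.24 Å for C8-C1 and 2.68 Å for S5-C6 at the transition state of the methyl-bearing carbon at sulfur path. C8-C1 stands at 30% of its change in bond order, and S5-C6 stands at 30% of its change in bond order. At the transition state of the methyl-bearing carbon at sulfur path, S5-C6 and C8-C1 are about equally far along.

Is the other path built alike? Its optimised structure has lengths of 2.19 Å for C8-C6 and 2.87 Å for S5-C1 at the transition state of the methyl-bearing carbon at carbon path. C8-C6 stands at 33% of its change in bond order, and S5-C1 stands at 22% of its change in bond order.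

Where along the reaction do these saddle points stand? The transition state is early in both paths.

What, then, is the verdict between the two paths? The methyl-bearing carbon at sulfur path is favoured over the methyl-bearing carbon at carbon path, of the paths computed. How wide is the gap? The barrier in electronic energy above the separated molecules at ωB97M-V/def2-TZVP//B3LYP-D3(BJ)/def2-SVP in the gas phase of the methyl-bearing carbon at sulfur path lies 3.1 kcal/mol below that of the methyl-bearing carbon at carbon path.

Two checks remain for anyone inclined to doubt. What do the two products come to? The reaction energy in electronic energy between the separate, relaxed molecules of the two sides at ωB97M-V/def2-TZVP//B3LYP-D3(BJ)/def2-SVP in the gas phase on the methyl-bearing carbon at carbon path, -47.3 kcal/mol, and that on the methyl-bearing carbon at sulfur path, -48.0 kcal/mol, are about the same. And what do the barriers come to at the level that supplied the geometries? The barrier in electronic energy above the separated molecules at B3LYP-D3(BJ)/def2-SVP in the gas phase on the methyl-bearing carbon at carbon path, 8.4 kcal/mol, and that on the methyl-bearing carbon at sulfur path, 7.6 kcal/mol, are about the same.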